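`CCC[C:3](=[O:2])[C:8]1=[C:9]([CH3:6])CCCC1`

Let us start with what is drawn on the board. The carbonyl carbon C3 carries a propyl chain and the ring carbon C8. C8 is doubly bonded to C9 in a six-membered ring, and C9 carries the methyl carbon C6. The methyl group and the carbonyl group therefore stand on the two ends of that ring double bond. Here is the step: `CCC[C:3](=[O:2])[C:8]1=[C:9]([CH3:6])CCCC1>>CCC/[C:3]([OH:2])=[C:8]1\CCCC[C:9]1=[CH2:6]`.

As drawn, from left to right, this step is a [1,5] sigmatropic shift of hydrogen from a methyl group, cis to the carbonyl group, to the oxygen of an enone or enal, giving a dienol.

We read the changes off the drawing. H6-O2 forms and H6-C6 breaks. C6-C9 and C8-C3 each rise to a double bond, and C9-C8 and C3-O2 each drop to a single bond.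

What would one expect from these structures? The forecaster reasoned that the methyl group would have to bend toward O2. It reasoned that the ring would have to flatten into a near-planar array. The forecaster thought H6-C6 a strong bond to break. For the far end, the forecaster reasoned that an enol should lie above its ketone. The forecaster thought the longer conjugation of the dienol should pay back part of that. It argued that the reactant already has enone conjugation and a tetrasubstituted ring alkene. It reasoned that the product trades this for a less substituted exocyclic methylene. It concluded that the step should be clearly uphill.

We fix our convention now: the setting, unless another is named: electronic energy, ωB97M-V/def2-TZVP//B3LYP-D3(BJ)/def2-SVP, the gas phase, with a barrier measured from the reactant at its lowest located minimum.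

How high is the saddle point? The calculation gives a barrier that comes to 34.3 kcal/mol above the reactant at its lowest located minimum, in electronic energy at ωB97M-V/def2-TZVP//B3LYP-D3(BJ)/def2-SVP in the gas phase. The blind forecast of 37.0 kcal/mol for the barrier in electronic energy above the reactant at its lowest located minimum at ωB97M-V/def2-TZVP//B3LYP-D3(BJ)/def2-SVP in the gas phase lies 2.7 kcal/mol over the calculated value.

Now we go through the kinds of energy on the board. With zero-point energy we have a barrier that comes to 31.5 kcal/mol above the reactant at its lowest located minimum, in electronic energy with zero-point energy at ωB97M-V/def2-TZVP//B3LYP-D3(BJ)/def2-SVP in the gas phase. Enthalpy brings us to a barrier that comes to 31.0 kcal/mol above the reactant at its lowest located minimum, in enthalpy at ωB97M-V/def2-TZVP//B3LYP-D3(BJ)/def2-SVP in the gas phase. Free energy then gives a barrier that comes to 32.4 kcal/mol above the reactant at its lowest located minimum, in free energy (harmonic, 1 atm) at ωB97M-V/def2-TZVP//B3LYP-D3(BJ)/def2-SVP in the gas phase.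

The treatment of low modes after Grimme places each vibration's entropy between that of a harmonic oscillator and that of a free rotor, the softer vibrations nearer the rotor, while zero-point energy and enthalpy stay harmonic. That treatment gives us a barrier that comes to 32.2 kcal/mol above the reactant at its lowest located minimum, in free energy (low modes after Grimme, 1 atm) at ωB97M-V/def2-TZVP//B3LYP-D3(BJ)/def2-SVP in the gas phase.

We change the standard state next. The harmonic treatment now has a barrier that comes to 32.4 kcal/mol above the reactant at its lowest located minimum, in free energy (harmonic, 1 M) at ωB97M-V/def2-TZVP//B3LYP-D3(BJ)/def2-SVP in the gas phase. The treatment after Grimme has a barrier that comes to 32.2 kcal/mol above the reactant at its lowest located minimum, in free energy (low modes after Grimme, 1 M) at ωB97M-V/def2-TZVP//B3LYP-D3(BJ)/def2-SVP in the gas phase.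

From where do we count? The path begins at a minimum of its own, and from there we write a barrier that comes to 30.5 kcal/mol above the minimum at the reactant end of the path, in electronic energy at ωB97M-V/def2-TZVP//B3LYP-D3(BJ)/def2-SVP in the gas phase.

Where does the step lead? The path ends with a 10.6 kcal/mol reaction energy between the minima at the two ends of the path, in electronic energy at ωB97M-V/def2-TZVP//B3LYP-D3(BJ)/def2-SVP in the gas phase. We also note an 11.5 kcal/mol reaction energy between the minima at the two ends of the path, in electronic energy at B3LYP-D3(BJ)/def2-SVP in the gas phase. The calculation has a 10.2 kcal/mol reaction energy between the reactant and the product, each at its lowest located minimum, in electronic energy at ωB97M-V/def2-TZVP//B3LYP-D3(BJ)/def2-SVP in the gas phase. The blind forecast of 13.0 kcal/mol for the reaction energy in electronic energy between the reactant and the product, each at its lowest located minimum at ωB97M-V/def2-TZVP//B3LYP-D3(BJ)/def2-SVP in the gas phase lies 2.8 kcal/mol over the calculated value.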